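In `C[C:4]1(C)[CH:6]=[C:9](c2c(F)c(F)c(F)c(F)c2F)[CH:5]=[CH:8][S:7]1>>C[C:4](C)=[CH:6]/[C:9](c1c(F)c(F)c(F)c(F)c1F)=[CH:5]\[CH:8]=[S:7]`, two methyl groups sit on C4, which is also bonded to S7 and C6. A pentafluorophenyl group sits on C9, with fluorine on all five free positions of that benzene ring. C9 is bonded to C6 and C5, and each of those two carbons bears one hydrogen.

The step drawn here, read from left to right, is a six-electron ring opening of a 2H-thiopyran, in which the bond from sulfur to the saturated ring carbon breaks, to an open-chain thiocarbonyl compound with a cis middle double bond.

The reactant has a six-membered ring made up of S7, C4, C6, C9, C5 and C8. Sulfur carries no substituent and stands between C4 and C8, and C8 bears one hydrogen. C4 is the saturated ring carbon and bears no hydrogen. The ring has two carbon-carbon double bonds as drawn, C6-C9 and C5-C8, and the single bond C9-C5 links them.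

S7-C4 breaks, and the ring opens there. The bonds along the chain then change as drawn: C4-C6 rises to a double bond, C6-C9 drops to a single bond, C9-C5 rises to a double bond, C5-C8 drops to a single bond, and S7-C8 rises to a double bond. The product `C[C:4](C)=[CH:6]/[C:9](=[CH:5]\[CH:8]=[S:7])c1c(F)c(F)c(F)c(F)c1F` is an open chain. Its new ends are S7, a terminal sulfur on C8, and C4, which now bears two methyl groups and a double bond to C6.

In this class one molecule passes through the saddle point; its barriers here are measured from the reactant at its lowest located minimum, at B3LYP-D3(BJ)/def2-SVP, gas phase, on that level's own geometries and harmonic frequencies. To the electronic barrier is added the change in zero-point energy, the energy that a molecule's vibrations keep even at absolute zero. A correction of -1.4 kcal/mol leads from this step's barrier of 23.5 kcal/mol in electronic energy to 22.1 kcal/mol with zero-point energy. In the 53 steps counted for this class the median correction is -1.4 kcal/mol, four in five from -1.5 kcal/mol to -1.2 kcal/mol; this step's correction lies inside that range. Taking 1.4 kcal/mol off the electronic barrier of each of these steps gave the one with zero-point energy to within 0.2 kcal/mol in at least four cases in five: the margin to keep. Checked on this step itself: 22.1 kcal/mol from the rule, 22.1 kcal/mol from the calculation, a distance of 0.0 kcal/mol, inside the margin. B3LYP-D3(BJ)/def2-SVP puts this step's electronic barrier too low: on the same geometries ωB97M-V/def2-TZVP gives 31.8 kcal/mol.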